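In `COC(OC)[N+:1]([BH3-:5])=[CH2:8]>>COC(OC)[N:1]([BH2:5])[CH3:8]`, three groups sit on the positively charged nitrogen N1 of the reactant: a dimethoxymethyl group, whose central carbon carries two methoxy groups and one hydrogen; a methylene end, C8, joined to N1 by a double bond; and a borane unit, B5, which carries three hydrogens, H5 among them, and a formal negative charge. The reactant is the imine of formaldehyde with a borane bound through boron to its nitrogen. B5 and C8 are both neighbours of N1, and no bond joins them. In the reaction H5 passes from boron to carbon: the B5-H5 bond breaks and the H5-C8 bond forms in the same step, while C8-N1 drops to a single bond. The product is an aminoborane: C8 is now a methyl carbon with the former H5 as its third hydrogen, B5 bears two hydrogens, and neither N1 nor B5 carries a formal charge.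

37 reactions that we have computed ourselves make up a card (a summary in numbers, counted over reactions of one class) of this reaction's class: each is, as drawn, a hydride shift from boron to carbon in the Lewis adduct of a borane and an imine; these reactions all start from the adduct of borane or dimethylborane and an imine of formaldehyde, and have their barrier counted from that adduct, not from the free reactants. Energies are electronic energies at ωB97M-V/def2-TZVP//B3LYP-D3(BJ)/def2-SVP in the gas phase; a barrier counts from the minimum at the reactant end of the path. 25.5 kcal/mol is the card's median barrier, and 22.3 kcal/mol to 27.5 kcal/mol holds eight of ten of its barriers. The card checks itself: one member is left out and estimated by the median of the rest, and so each in turn; the mean miss is 1.9 kcal/mol, and for 68% of the members the estimate comes within two kcal/mol. The other members' median gives this reaction 25.6 kcal/mol. Calculated, this reaction's barrier is 25.3 kcal/mol. Of the card's barriers eight in ten fill a range, and this one lies inside it. By 0.3 kcal/mol the estimate is too high: a miss smaller than the card's mean error, 1.9 kcal/mol. At the saddle point, H5-C8: between 1.89 Å and 2.07 Å in eight of ten of the card's reactions, 1.95 Å by the card's estimate, 2.04 Å in the calculation; B5-H5: between 1.25 Å and 1.27 Å in eight of ten of the card's reactions, 1.26 Å by the card's estimate, 1.26 Å in the calculation.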